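What bonds change in `Fc1ccccc1-c1cc[c:8]([N:3]=[N+:7]=[N-:4])[n:6]c1>>Fc1ccccc1-c1cc[c:8]2[n:3][n:7][n:4][n:6]2c1`, and how high is the barrier of this step? As drawn, from left to right, this step is an azide-tetrazole ring closure.

The bond to be made is N6-N4, and it is the one bond that forms. Nothing in the drawing has to be broken outright. C8-N3 gains double-bond character, and N3-N7 loses double-bond character. N7-N4 stands in both structures: in the reactant it joins the central and the terminal nitrogen of the azide group, and in the product it lies inside the new ring.

The reactant is a pyridine ring with two substituents. Its ring nitrogen, N6, carries no substituent and is bonded to two ring carbons, one of which is C8. C8 has three neighbours: N6, a ring carbon and N3. N3 is the inner nitrogen of the azide group, a chain of three nitrogens that runs from N3 to N7, with a formal positive charge, and then to the terminal N4, with a formal negative charge. N4 is bonded to N7 alone. The ring carbon para to C8 bears a phenyl ring, and this phenyl ring has a fluorine on the carbon next to the bond between the two rings. The phenyl ring and its fluorine stand apart from the changing bonds.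

The product has a new five-membered ring of C8, N3, N7, N4 and N6, fused to the pyridine ring at C8 and N6. N6 now bears N4 as a third neighbour, and the product is drawn with no formal charges.

Geometries from B3LYP-D3(BJ)/def2-SVP; on them electronic energies in the gas phase, barriers from the reactant at its lowest located minimum. This step's barrier is 20.7 kcal/mol at B3LYP-D3(BJ)/def2-SVP and 20.1 kcal/mol at ωB97M-V/def2-TZVP: it moves by -0.6 kcal/mol. In its class, 355 steps computed alike, the same change comes to -0.4 kcal/mol in the median and to between -1.0 kcal/mol and +0.8 kcal/mol in eight of ten: this step lies inside that span. A small median move, -0.4 kcal/mol: on a next step of this class computed alike allow for 1.2 kcal/mol around the barrier at B3LYP-D3(BJ)/def2-SVP with the median added: so near the sum came to the barrier at ωB97M-V/def2-TZVP in eight of ten or more of these steps. For this step too the sum came within the allowance: 20.3 kcal/mol, 0.2 kcal/mol from its barrier at ωB97M-V/def2-TZVP.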